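What happens in `O=[N+]([O-])c1cccc(/[C:1]([CH:4]=[CH2:6])=[CH:9]/[CH:3]=[C:5]=O)c1>>O=[N+]([O-])c1cccc([C:1]2=[CH:4][CH2:6][C:5](=O)[CH:3]=[CH:9]2)c1`, and how high is the barrier to it?

One new bond has to be made, C5-C6, and none of the drawn bonds has to be broken outright. C5 is the ketene carbon, the one that carries the oxygen, and C6 is the methylene end of the vinyl group on C1. Walk along the chain from one of these ends to the other: C6, C4, C1, C9, C3, C5. The links as drawn run double, single, double, single, double, which gives three double bonds in a row of six carbons, with a single bond between each pair.

Now join the two ends. C5-C6 forms, and every link of the chain changes its order. C4-C6 drops to a single bond, and C6 becomes a ring methylene lying between C4 and C5. C1-C4 rises to a double bond. C9-C1 drops to a single bond. C3-C9 rises to a double bond. C5-C3 drops to a single bond, and the oxygen on C5 stays doubly bonded, so the ketene carbon ends up as a ring ketone carbon.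

Count the ring as drawn in the product: C1, C4, C6, C5, C3 and C9 make a six-membered ring, with two carbon-carbon double bonds and one carbonyl group. No hydrogen changes its place: C6 carries two on both sides of the arrow, and C3, C4 and C9 carry one each. C1 holds its benzene ring on both sides of the arrow, with the nitro group meta to that link.

No structure was relaxed in a solvent: each number there rests on single points at the gas-phase geometries and is set against the gas phase; energies are electronic, at B3LYP-D3(BJ)/def2-SVP, the barrier counted from the minimum at the reactant end of the path; 0.5 kcal/mol or less counts as about the same. The calculation finds a barrier of 7.0 kcal/mol in the gas phase for this ring closure. For acetonitrile, the conductor-like model lowers the barrier by 0.6 kcal/mol; SMD lowers it by 0.9 kcal/mol. For toluene, the conductor-like model lowers the barrier by 0.3 kcal/mol; SMD lowers it by 0.6 kcal/mol: the first counts as about the same as in the gas phase. Between the two solvents in the conductor-like model the barrier differs by 0.3 kcal/mol, which counts as about the same.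

Charges are IAO charges. The labelled atoms are the six carbons C1, C3, C4, C5, C6 and C9 of the chain that becomes the ring, and at them C5-C6 forms, C3-C9 rises to a double bond, C1-C4 rises to a double bond, C5-C3 drops to a single bond, C9-C1 drops to a single bond and C4-C6 drops to a single bond. The labelled atoms bear 0.14 e less charge, whatever its sign, at the transition state than at the reactant end of the path. Of every 100 steps computed alike whose labelled atoms bear over 0.10 e less charge, signs aside, at the transition state, acetonitrile in the conductor-like model lowers the barrier in 31, leaves it about the same in 35 and raises it in 34: this step is one of the 31 with the lower barrier; in SMD acetonitrile lowers this step's barrier.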